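The ring of atoms in which the bonds change is read from the reaction as drawn, `CC[C:7](C)=[N+:8]=[N-:9].[CH2:2]=[CH2:6]>>CC[C@:7]1(C)[N:8]=[N:9][CH2:6][CH2:2]1`: at the saddle point it holds five reacting atoms, C7, N8, N9, C6 and C2. As drawn, from left to right, this step is a 1,3-dipolar cycloaddition of a diazo compound to an alkene. The diazo compound is `CC[C:7](C)=[N+:8]=[N-:9]`. Its carbon C7 carries two carbon groups, a methyl group and an ethyl group, and is joined by a double bond to N8. N8 bears a formal positive charge and is bonded in turn to the terminal atom N9, which bears a formal negative charge. Neither nitrogen atom carries a substituent. The alkene is ethene, `[CH2:2]=[CH2:6]`: C2 and C6 are two methylene ends joined by a double bond, each with two hydrogen atoms and no other group. Among the five reacting atoms, C7 is the one that bears carbon substituents. The methylene of the ethyl group stands directly on C7, and the methyl carbon of that group is attached to this methylene.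

Reading across the arrow, two bonds form, each between one end of the diazo unit and one end of the alkene. C7-C2 forms between the substituted carbon and one methylene end. N9-C6 forms between the terminal nitrogen and the other methylene end. C7-N8 drops to a single bond, and C2-C6 drops to a single bond. Between N8 and N9 a double bond is drawn on both sides of the arrow. The product, `CC[C@:7]1(C)[N:8]=[N:9][CH2:6][CH2:2]1`, carries no formal charges. Its ring has five members, in the sequence C7, N8, N9, C6, C2. C7 is now a ring carbon bonded to N8 and C2 and still carrying the methyl and ethyl groups, so it has four different neighbours, and the product is drawn with one configuration at this centre. C6 and C2 are ring methylene groups, C6 bonded to N9 and C2 bonded to C7. The two nitrogen atoms stand side by side in the ring, with C7 on one and C6 on the other.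

Counted from the complex of the two partners, the energies are electronic, at B3LYP-D3(BJ)/def2-SVP in the gas phase; how far a bond has come is measured by the share made of its change in Wiberg bond order from end to end of the path. 11.6 kcal/mol is the barrier, -34.1 kcal/mol the reaction energy. At the saddle point C7-C2 measures 2.24 Å (bond order 0.34) and N9-C6 measures 2.31 Å (bond order 0.29). There the two forming bonds have come 31% of their way on the mean; in its class, 657 steps computed alike, the median is 34% and eight of ten lie between 27% and 39%: this step lies inside that span. Halved at the median of their reaction energies, -23.3 kcal/mol, these steps show a median of 32% at the saddle points of the more downhill half and of 37% in the other half: in this class the bonds have come less far at the saddle points of the more downhill steps; this step is of the more downhill half. Three classes computed alike, in the order of their median reaction energies, each with that median and with the median of how far the bonds have come at its saddle points: 258 steps of the kind a 1,3-dipolar cycloaddition of an azomethine ylide to an alkene: -43.0 kcal/mol, 27%; this step's own class, 657 steps: -23.3 kcal/mol, 34%; 409 steps of the kind a retro-hetero-Diels-Alder loss of carbon dioxide from a 3,6-dihydro-2-pyranone to a diene: -0.4 kcal/mol, 53%. Within 7 points of the median of this step's class: there lie eight of ten or more of its steps, and so much a next step of the class has to allow for; less far the more downhill that next step is. With the geometries unchanged, a better level, ωB97M-V/def2-TZVP, gives this step a reaction energy of -41.6 kcal/mol. At ωB97M-V/def2-TZVP the median reaction energy for this step's class would be about -31 kcal/mol in place of -23.3 kcal/mol. At ωB97M-V/def2-TZVP the median reaction energy for the 1,3-dipolar cycloaddition of an azomethine ylide to an alkene would be about -52 kcal/mol in place of -43.0 kcal/mol.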